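Which groups sit on the reacting atoms in `N#Cc1ccc([N:9]=[N+:1]=[N-:5])cc1.C[C:8](C)=[CH:7][N+](=O)[O-]>>C[C:8]1(C)[N:9](c2ccc(C#N)cc2)[N:1]=[N:5][C@@H:7]1[N+](=O)[O-]`? N9, the azide nitrogen that carries the aryl ring, has a cyano group at the para position of that ring; N5 is the other end of the azide, with N1 between them. On the alkene, C8 carries two methyl groups, and C7 carries one hydrogen and the nitro group. As drawn, from left to right, this step is a 1,3-dipolar cycloaddition of an azide to an alkene. Two bonds form, N9-C8 and N5-C7, and C8-C7 drops to a single bond, as does N9-N1. The product is a five-membered ring of three nitrogens and two carbons.

All of that is drawing, and a drawing carries no energy. What has to be known? How high is the barrier, from which starting point is it counted, how far does the number move with the method, and where does the step end?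

What follows is electronic energy at ωB97M-V/def2-TZVP on geometries from B3LYP-D3(BJ)/def2-SVP in the gas phase, with each barrier counted from the separated molecules, wherever nothing else is named. For the climb from the two molecules apart, the calculation gives a 19.2 kcal/mol barrier at ωB97M-V/def2-TZVP//B3LYP-D3(BJ)/def2-SVP in the gas phase, in electronic energy, above the separated molecules. Is that the barrier? A sceptic first asks what it is counted from. The two partners can also sit together in a complex, and that minimum is a starting point of its own. From there the same saddle point carries a 25.6 kcal/mol barrier at ωB97M-V/def2-TZVP//B3LYP-D3(BJ)/def2-SVP in the gas phase, in electronic energy, above the complex of the two partners. How far apart do the two zeros lie at the method that supplied the geometries? Counted from the complex of the two partners the barrier in electronic energy at B3LYP-D3(BJ)/def2-SVP in the gas phase is 8.4 kcal/mol higher than counted from the separated molecules. The depth of the complex is no sharp number here: in a double-zeta basis close partners borrow each other's basis functions, and that lowers both the complex and the transition state by a few kcal/mol against the separated molecules.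

The zero is one question and the method is another. Every energy here rests on the same optimised structures, so what happens when only the method applied to them changes? Side by side, the barrier in electronic energy above the separated molecules in the gas phase, always with the saddle point and the minima on both sides as optimised at B3LYP-D3(BJ)/def2-SVP, comes to 14.1 kcal/mol at B3LYP-D3(BJ)/def2-SVP, 17.0 kcal/mol at M06-2X/6-31G(d), 14.1 kcal/mol at PBE0-D3(BJ)/def2-SVP, 17.6 kcal/mol at PBE0-D3(BJ)/def2-TZVP and 19.2 kcal/mol at ωB97M-V/def2-TZVP. Each value can then be set against the method that supplied the geometries. For the first comparison, from B3LYP-D3(BJ)/def2-SVP to M06-2X/6-31G(d)//B3LYP-D3(BJ)/def2-SVP the barrier, counted from the separated molecules, rises by 2.9 kcal/mol; both barriers are in electronic energy in the gas phase. For the second, from B3LYP-D3(BJ)/def2-SVP to PBE0-D3(BJ)/def2-SVP//B3LYP-D3(BJ)/def2-SVP the barrier, counted from the separated molecules, moves by 0.0 kcal/mol: the two values count as about the same; both barriers are in electronic energy in the gas phase. For the third, from B3LYP-D3(BJ)/def2-SVP to PBE0-D3(BJ)/def2-TZVP//B3LYP-D3(BJ)/def2-SVP the barrier, counted from the separated molecules, rises by 3.5 kcal/mol; both barriers are in electronic energy in the gas phase.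

One question remains: where does the step lead? The step has a -13.9 kcal/mol reaction energy at B3LYP-D3(BJ)/def2-SVP in the gas phase, in electronic energy, between the minima at the two ends of the path. It also has a -19.8 kcal/mol reaction energy at ωB97M-V/def2-TZVP//B3LYP-D3(BJ)/def2-SVP in the gas phase, in electronic energy, between the minima at the two ends of the path.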